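`[CH2:3]1[O:8][C@@H:6]([C@H:1]([OH:4])[CH2:7][CH2:5]1)[CH2:2]OCC(=O)OCc1ccccc1`

A: A benzene ring and a saturated ring containing oxygen O8, joined by a flexible chain that runs through an ether and an ester: `[CH2:3]1[O:8][C@@H:6]([C@H:1]([OH:4])[CH2:7][CH2:5]1)[CH2:2]OCC(=O)OCc1ccccc1`.

B: Which part moves here?

A: The motion is a tetrahydropyran ring leaving its chair.

B: Walk me around that ring.

A: Its atoms run C6-C1-C7-C5-C3-O8, and O8 is bonded back to C6. C7, C5 and C3 are bare methylene carbons.

B: What sits on the ring?

A: C6 carries methylene C2, the start of the chain, and its neighbour C1 carries hydroxyl oxygen O4. From C2 an ether oxygen leads to a methylene, then the ester carbonyl, then a benzyl group.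

B: Where do your figures come from?

A: The origin of the geometries and energies is a neural network potential, OrbMol v2.

B: The drawing fixes the configuration at C6 and C1, and these stereocentres are bonded to each other. It leaves the ring's shape open, though. How do those groups stand on the ring?

A: C2 on C6 is axial and O4 on C1 is equatorial in the starting chair.

B: Is this chair the lower of the pair?

A: Whether this chair is the lower of the two was not computed.

B: Where does the ring go from there?

A: The ring begins as a chair and ends as a boat-like form.

B: How does the puckering run along the path?

A: The total pucker of the ring reads 0.55 Å at the top, against 0.56 Å in the chair and 0.72 Å in the boat-like form.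

B: And the energies?

A: Values are gas-phase electronic energy, counted from the starting form. The ring passes over a 9.0 kcal/mol barrier. The barrier comes from a single starting conformer.

B: What about the boat-like form?

A: The end lies 4.3 kcal/mol above the start. From there the ring faces a return barrier of 4.7 kcal/mol.

B: Which level of theory stands behind those figures?

A: The potential mimics ωB97M-V with def2-TZVPD.

B: What else can this ring do?

A: Other ways out of this chair, and the other chair, were not computed.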